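`COc1ccc([N:9]=[N+:3]=[N-:8])cc1.C/[CH:2]=[CH:4]/C=O>>COc1ccc([N:9]2[N:3]=[N:8][C@@H:2](C)[C@@H:4]2C=O)cc1`

`C[Si](C)(C)[N:9]=[N+:3]=[N-:8].C/[CH:2]=[CH:4]/C=O>>C[Si](C)(C)[N:9]1[N:3]=[N:8][C@@H:2](C)[C@@H:4]1C=O`

The two reactions shown share their class: either one, taken from left to right as drawn, is a 1,3-dipolar cycloaddition of an azide to an alkene.

The single change between the two reactions is the group on N9: a 4-methoxyphenyl group in the 4-methoxyphenyl member, a trimethylsilyl group in the trimethylsilyl member. In both members the left-hand side holds two separate molecules. One is the azide, an unbranched chain N9, N3, N8 in which N3 carries a positive and N8 a negative formal charge. The other is an aldehyde with a double bond C4-C2, the aldehyde group standing on C4 and a methyl group on C2. The right-hand side holds one molecule, with a five-membered ring of N9, N3, N8, C2 and C4, and the formal charges on N3 and N8 are gone. Two bonds form, N9-C4 and N8-C2, and these close the ring. N9-N3 drops to a single bond, and C4-C2 drops to a single bond. No bond breaks. The changed group sits on N9 on each side, directly on an atom whose bonds change: at the end of the azide chain on the left, and on a ring nitrogen on the right, where N9 is bonded to C4 as well. In the 4-methoxyphenyl member a carbon of the benzene ring is bonded to N9, and the methoxy group stands on the ring carbon opposite it. In the trimethylsilyl member a silicon atom is bonded to N9, and it carries three methyl groups.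

Reactants and products keep their gas-phase structures, and the solvent model is applied to these in a single-point calculation; a difference of 1.0 kcal/mol or less is too close to call; above that, the lower reaction energy is the more negative or less positive one; for both members the reaction energy is taken between the separate, relaxed molecules of the two sides, right-hand side less left-hand side; the four reaction energies are electronic energies, computed at B3LYP-D3(BJ)/def2-SVP. Taken in the gas phase, the reaction energy is -22.7 kcal/mol in the 4-methoxyphenyl member's case and -17.2 kcal/mol in the trimethylsilyl member's: the 4-methoxyphenyl member is lower in reaction energy by 5.5 kcal/mol. In a conductor-like polarizable continuum model of acetonitrile, -22.5 kcal/mol is computed as the reaction energy of the 4-methoxyphenyl member, -16.7 kcal/mol as that of the trimethylsilyl member, so that the 4-methoxyphenyl member lies 5.8 kcal/mol lower. Subtracting the 4-methoxyphenyl member's reaction energy from the trimethylsilyl member's gives the energy of a formal exchange: the trimethylsilyl member's reaction forwards, the 4-methoxyphenyl member's backwards. Between the gas phase and the conductor-like model of acetonitrile the shifts in reaction energy are +0.2 kcal/mol for the 4-methoxyphenyl member, +0.5 kcal/mol for the trimethylsilyl member; with its sign, the difference is +5.5 kcal/mol before and +5.8 kcal/mol after the change, 0.3 kcal/mol apart. For this class the count runs over 837 pairs, which draw on 758 reactions: signs aside, the median is 1.0 kcal/mol for a reaction energy's shift and 0.5 kcal/mol for a difference's change, and 1.3 kcal/mol bounds the change in eight pairs out of ten; 574 pairs can be ranked in the gas phase, and in the conductor-like model of acetonitrile the ranking is unchanged in 505, reversed in 8 and lost, as too close, in 61; the pairs counted for the class include this pair. For one more pair from the class, estimate the difference in the conductor-like model of acetonitrile by the one in the gas phase; eight times out of ten the two lie within 1.3 kcal/mol; in 505 of the 574 ranked pairs the lower member stays the same; one reaction energy alone shifts by 1.0 kcal/mol in the median, at least double the 0.5 kcal/mol of a difference; the 1.3 kcal/mol reflects how the differences scatter, not how accurate the continuum model is. Carried over unchanged, this pair's difference would be off by 0.3 kcal/mol, within the 1.3 kcal/mol allowed; in the gas phase as in the conductor-like model of acetonitrile, the lower reaction energy belongs to the 4-methoxyphenyl member.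

How often such an estimate holds was counted on some computed cases of the class; for further cases it may hold less often.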